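At the reactant end of the path, before any bond has started to change, there are two separate molecules. The reaction as drawn runs `[BH3-:9][NH3+:4].COCC[C:8](C)=[O:7]>>[BH2:9][NH2:4].COCC[C@@H:8](C)[OH:7]`.

As drawn, from left to right, this step is a transfer of two hydrogens from an amine borane to a carbonyl group.

Which molecule brings the hydrogens? It is `[BH3-:9][NH3+:4]`, the amine borane: boron B9 is joined to nitrogen N4, and each of these two atoms carries three hydrogens. The drawing gives N4 a formal positive charge and B9 a formal negative charge. Two of the six hydrogens will move: H4 sits on N4 and H9 sits on B9. The remaining two on each atom stay where they are in the drawn products.

What receives them? The second molecule is `COCC[C:8](C)=[O:7]`, a ketone. C8 is its carbonyl carbon, and O7 is its carbonyl oxygen, joined to C8 by a double bond and carrying no hydrogen at this end of the path. Next to the reacting carbon stand two groups: a methyl group on one side, and on the other a chain of two methylene groups capped by a methoxy group. The oxygen of that methoxy group keeps both of its bonds in the drawn product.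

Which bonds form? There are two. H4-O7 forms, joining the hydrogen from nitrogen to the carbonyl oxygen. H9-C8 forms, joining the hydrogen from boron to the carbonyl carbon.

Which bonds break? There are also two, one at each end of the amine borane. H4-N4 breaks at the nitrogen, and B9-H9 breaks at the boron. In the same step C8-O7 drops to a single bond.

What stands at the product end? One product is `COCC[C@@H:8](C)[OH:7]`, a secondary alcohol. C8 now bears four different groups: the former H9, the hydroxyl group made of O7 and the former H4, the methyl group and the methoxy-capped chain. It is drawn as a stereocentre with one configuration. The other product is `[BH2:9][NH2:4]`, in which B9 and N4 each carry two hydrogens and remain joined to each other. In the drawing neither of these two atoms carries a formal charge.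

A bond's progress is the share made of its change in Wiberg bond order from end to end of the path; the energies, electronic, in the gas phase, at B3LYP-D3(BJ)/def2-SVP, count from the complex of the two partners. This step's barrier is 13.8 kcal/mol and its reaction energy -13.6 kcal/mol. The saddle point in numbers: H4-O7 1.34 Å (bond order 0.31), H9-C8 1.37 Å (bond order 0.44), H4-N4 1.16 Å (bond order 0.58) and B9-H9 1.38 Å (bond order 0.49). The 97 steps of its class, computed alike, have a median of 38% for how far the four forming and breaking bonds have come at the saddle point, and eight of ten lie between 35% and 41%; here it is 42% on the mean: this step lies at the upper edge of that span, within a point of its end. Cut in two at their median reaction energy, -15.3 kcal/mol, these steps stand so: the more downhill half has its saddle points at a median of 38%, the other half at 39%: within a point of each other: in this class the two halves do not part; this step is of the less downhill half. Beside two other classes computed alike, from the most downhill on, each with its median reaction energy and the median of how far the bonds have come at its saddle points: 410 steps of the kind a 1,3-dipolar cycloaddition of a nitrile sulfide to an alkene: -33.6 kcal/mol, 27%; this step's own class, 97 steps: -15.3 kcal/mol, 38%; 49 steps of the kind a loss of carbon monoxide from a pyrrole-2,3-dione to an imidoylketene: +39.7 kcal/mol, 75%. Eight of ten or more of the steps of this step's class keep within 3 points of its median; allow for as much on a next step of the class. At the more reliable ωB97M-V/def2-TZVP the median reaction energy for the 1,3-dipolar cycloaddition of a nitrile sulfide to an alkene would be about -44 kcal/mol in place of -33.6 kcal/mol. At ωB97M-V/def2-TZVP the median reaction energy for the loss of carbon monoxide from a pyrrole-2,3-dione to an imidoylketene would be about +31 kcal/mol in place of +39.7 kcal/mol.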